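`C[c:7]1o[n:8][c:6](N)[c:2]1C`

Let us start with what the drawings show. Both reactants are five-membered rings holding an oxygen next to N8, with an amino group on C6 and a methyl group on C2. The methyl member is `C[c:7]1o[n:8][c:6](N)[c:2]1C`, the hydrogen member is `C[c:2]1[c:6](N)[n:8]o[cH:7]1`. The one thing we change is the group on C7, the ring carbon bonded to the oxygen. C7 is also the atom that takes up the new bond. N8 reaches across the ring and C7-N8 forms, giving `C[C@:7]12O[N:8]1[C:6](N)=[C:2]2C` and `C[C:2]1=[C:6](N)[N:8]2O[C@H:7]21`, where C7 is shared by a three-membered and a four-membered ring. In the drawings C6-C2 rises to a double bond, and C6-N8 and C2-C7 drop to single bonds. The change therefore sits directly on a reacting atom.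

What would one say from the structures alone? The forecaster reasoned that a methyl group on C7 should steady the reactant ring somewhat, which alone would work against the methyl member. It argued that C7 at the transition state would have given up its pi bonding while the new bond would be only partly made, so that C7 should be short of electrons. A methyl group was expected to support such a centre by donating electron density, and to suit a tetrahedral carbon in small rings. The forecaster judged that this second effect should outweigh the other, so the methyl member was expected to have the barrier that lies below, by a small gap.

Before any energy goes on the board, our convention: barriers are counted from the minimum at the reactant end of the path; unless something else is named they are given in electronic energy, in the gas phase, at ωB97M-V/def2-TZVP//B3LYP-D3(BJ)/def2-SVP. On the direction: the blind forecast that the methyl member would have the lower barrier holds: the barrier in electronic energy above the minimum at the reactant end of the path at ωB97M-V/def2-TZVP//B3LYP-D3(BJ)/def2-SVP in the gas phase for the hydrogen member, 93.0 kcal/mol, is higher than that for the methyl member, 88.7 kcal/mol. From one member to the other, the barrier in electronic energy above the minimum at the reactant end of the path at ωB97M-V/def2-TZVP//B3LYP-D3(BJ)/def2-SVP in the gas phase of the methyl member lies 4.3 kcal/mol below that of the hydrogen member. The blind forecast of 2.0 kcal/mol for the gap by which the methyl member would lie below the other, both barriers taken in electronic energy above the minimum at the reactant end of the path at ωB97M-V/def2-TZVP//B3LYP-D3(BJ)/def2-SVP in the gas phase, came out 2.3 kcal/mol too small.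

Now we look at the two saddle points. One more convention is needed here: by bond order is meant the Wiberg bond order in the IAO basis, at B3LYP-D3(BJ)/def2-SVP. For the bond made at the substituted carbon, the calculation finds that the two members are about the same in the C7-N8 distance and the share of its change in bond order that C7-N8 has made, all at the transition state. As for the place along the path, the transition state is early in both members.

That leaves where the step ends. In the computed energies of the bicyclic products, the reaction energy in electronic energy between the minima at the two ends of the path at ωB97M-V/def2-TZVP//B3LYP-D3(BJ)/def2-SVP in the gas phase for the hydrogen member, 66.8 kcal/mol, is higher than that for the methyl member, 65.3 kcal/mol.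

Finally we write down both barriers at the level of the geometries themselves. The methyl member has a barrier of 91.6 kcal/mol in electronic energy above the minimum at the reactant end of the path at B3LYP-D3(BJ)/def2-SVP in the gas phase for the methyl member. The hydrogen member has a barrier of 95.3 kcal/mol in electronic energy above the minimum at the reactant end of the path at B3LYP-D3(BJ)/def2-SVP in the gas phase for the hydrogen member.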